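A: Start from `CCC/[CH:4]=[CH:2]/[CH2:8][O:3][C:6](OC)=[CH2:9]`. Two paths leave this one open-chain structure, both arrive at `C=C[C@H](CCC)CC(=O)OC`, and `CCC/[CH:4]=[CH:2]/[CH2:8][O:3][C:6](OC)=[CH2:9]>>CCC[C@H:4]([CH2:9][C:6](OC)=[O:3])[CH:2]=[CH2:8]` describes each of them. What differs is the name: one goes through a boat transition state, the other through a chair transition state.

B: Read the structure for me. What is joined to what?

A: C9 is a terminal methylene, double-bonded to C6. C6 also carries a methoxy group and O3. O3 is joined to C8, another methylene, and C8 is joined to C2. C2 is double-bonded to C4, and C4 carries the propyl chain.

B: And on the product side?

A: C4 now holds the propyl chain, C9 and C2. C8 and C2 make up a terminal vinyl group, and C6 is the carbon of a methyl ester group, with O3 as its carbonyl oxygen. C9-C4 forms and O3-C8 breaks. One bond forms and one breaks. In the same step C6-O3 rises to a double bond, C8-C2 rises to a double bond, C9-C6 drops to a single bond and C2-C4 drops to a single bond. No bond to the propyl chain or to the methoxy group changes.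

B: Is that list the same on both paths?

A: Yes, atom for atom. On each path the reacting atoms form a ring of six atoms at the transition state. Walk round it: C9 to C6, C6 to O3, O3 to C8, C8 to C2, C2 to C4, and C4 to C9 by the new bond. That ring is a boat on the one path and a chair on the other.

B: Then the questions are plain. How far has each changing bond come at each transition state? How high is each barrier? And what in the two geometries goes along with the two barriers?

A: Geometry comes next, and two distances mark the step: C9-C4 for the forming bond and O3-C8 for the breaking one. One note on terms: by bond order is meant the Wiberg bond order in the IAO basis, by charge the IAO charge, at B3LYP-D3(BJ)/def2-SVP. The optimised boat structure has C9-C4 at 2.56 Å and O3-C8 at 1.90 Å at the boat transition state.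

B: Which of the two has come further there, the forming bond or the breaking one?

A: O3-C8 is further along than C9-C4 at the boat transition state.

B: And the chair?

A: The optimised chair structure shows C9-C4 at 2.48 Å and O3-C8 at 1.87 Å at the chair transition state. At the chair transition state, O3-C8 is further along than C9-C4.

B: Where do the two saddle points stand on the way from reactant to product?

A: In the calculation, the transition state is early in both paths.

B: Now the energies. How are they counted?

A: Throughout, barriers are counted from the reactant at its lowest located minimum; unless something else is named they are given in electronic energy, in the gas phase, at ωB97M-V/def2-TZVP//B3LYP-D3(BJ)/def2-SVP. Going from the chair path to the boat path raises the barrier in electronic energy above the reactant at its lowest located minimum at ωB97M-V/def2-TZVP//B3LYP-D3(BJ)/def2-SVP in the gas phase by 2.5 kcal/mol, from 24.1 kcal/mol to 26.6 kcal/mol.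

B: And the verdict between the two?

A: The chair path is favoured over the boat path, of the paths computed.

B: Both paths lead to the one drawn product. How do their reaction energies stand?

A: In the calculation, the reaction energy in electronic energy between the separate, relaxed molecules of the two sides at ωB97M-V/def2-TZVP//B3LYP-D3(BJ)/def2-SVP in the gas phase on the chair path, -35.4 kcal/mol, and that on the boat path, -35.6 kcal/mol, are about the same.

B: How do the two barriers stand when the energies come from the method of the geometry optimisation?

A: There the calculation has it that the barrier in electronic energy above the reactant at its lowest located minimum at B3LYP-D3(BJ)/def2-SVP in the gas phase on the chair path, 19.7 kcal/mol, is lower than that on the boat path, 21.5 kcal/mol.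

B: Do the four atoms at the ends of the forming and breaking bonds differ in charge?

A: The two paths are about the same in the charge on C9, the charge on O3, the charge on C8 and the charge on C4, all at the transition state.

B: And the C9-C4 distance, set side by side for the two transition states?

A: C9-C4 at the boat transition state, 2.56 Å, is longer than that bond at the chair transition state, 2.48 Å.

B: Does that distance go along with the barrier in this pair?

A: In this pair the lower barrier in electronic energy above the reactant at its lowest located minimum at ωB97M-V/def2-TZVP//B3LYP-D3(BJ)/def2-SVP in the gas phase goes with the shorter C9-C4 distance at the transition state.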